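`Fc1ccc([C:1]#[N+:4][O-:7])cc1.C[C:5]#[CH:9]>>C[c:5]1[c:1](-c2ccc(F)cc2)[n:4][o:7][cH:9]1`

`Fc1ccc([C:1]#[N+:4][O-:7])cc1.COC[C:5]#[CH:9]>>COC[c:5]1[c:1](-c2ccc(F)cc2)[n:4][o:7][cH:9]1`

Each of the two reactions drawn here, read from left to right, is a 1,3-dipolar cycloaddition of a nitrile oxide to an alkyne.

The single change between the two structures is the group on C5 of the alkyne: a methyl group in the methyl member, a methoxymethyl group in the methoxymethyl member. This group stands directly on C5, one of the atoms at which a new bond forms, and its own bonds stay as drawn; in the methoxymethyl member a methylene carbon links C5 to the ether oxygen, which carries a methyl group. The alkyne of the methyl member is propyne, and that of the methoxymethyl member is methyl propargyl ether. In each, C5 and the terminal carbon C9, which bears the hydrogen, share the triple bond C5-C9. The other partner is the same in both members: para-fluorophenyl nitrile oxide, with the aryl group on C1, a triple bond C1-N4, a positive formal charge on N4 and a negative one on O7. In both reactions two bonds form, C1-C5 and O7-C9. No connection between atoms is lost: C1-N4 drops to a double bond, and so does C5-C9. The atoms C1, C5, C9, O7 and N4 make up a ring of five atoms, and each product is an uncharged isoxazole. It bears the para-fluorophenyl group on C1, the varied group on the adjacent C5 and hydrogen on C9.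

Gaps of 1.0 kcal/mol or less are left uncalled; every barrier below is an electronic energy at B3LYP-D3(BJ)/def2-SVP; each structure is the one optimised in the gas phase, with the solvent model added by a single-point calculation; the zero of both barriers is the separated molecules.

In the gas phase the barrier is 13.0 kcal/mol for the methyl member and 9.7 kcal/mol for the methoxymethyl member: the methoxymethyl member has the lower barrier, by 3.3 kcal/mol.

The methyl member comes to a barrier of 13.9 kcal/mol in a conductor-like polarizable continuum model of toluene, the methoxymethyl member to one of 10.9 kcal/mol: the methoxymethyl member has the lower barrier, by 3.0 kcal/mol.

The barriers move by +0.9 kcal/mol for the methyl member and by +1.2 kcal/mol for the methoxymethyl member between the gas phase and the conductor-like model of toluene; the gap between the two, counted as the methoxymethyl member's barrier less the methyl member's, changes from -3.3 kcal/mol to -3.0 kcal/mol, by 0.3 kcal/mol.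

Taking the counted pairs of the class together, 182 pairs of 139 reactions, barriers move by 1.1 kcal/mol in the median, gaps by 0.2 kcal/mol, each taken without its sign; in eight of ten pairs the gap moves by 0.5 kcal/mol at most; among the 99 pairs with a called gap in the gas phase the order is the same in the conductor-like model of toluene for 92, the other way round for none and too close to call for 7; the count takes in this pair too.

Turning to a further pair of the class, the gap in the gas phase carries over to the conductor-like model of toluene as it is, within 0.5 kcal/mol in eight cases of ten; a barrier by itself moves by 1.1 kcal/mol in the median, at least twice as far as a gap (0.2 kcal/mol); these numbers are on the change of medium alone, not on how true the continuum model is.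

Worked on this pair: a move of 0.3 kcal/mol, within the allowance of 0.5 kcal/mol; the methoxymethyl member has the lower barrier in the gas phase and in the conductor-like model of toluene alike: the order holds.

How often such an estimate holds was counted on some computed cases of the class; for further cases it may hold less often.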